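`CC(=O)[C:3]#[N+:6][O-:5].C[C:1]([N+](=O)[O-])=[CH2:4]`

Two bonds have to be made in this case, C3-C1 and O5-C4, and no bond of the drawn structures is broken outright. The partners are `CC(=O)[C:3]#[N+:6][O-:5]`, in which C3 carries an acetyl group and is triply bonded to N6, with O5 as the anionic terminus on the cationic nitrogen, and `C[C:1]([N+](=O)[O-])=[CH2:4]`, in which C1 carries both a methyl group and a nitro group and C4 is an unsubstituted methylene end. In the product `CC(=O)[C:3]1=[N:6][O:5][CH2:4][C@:1]1(C)[N+](=O)[O-]` the five labelled atoms make up a five-membered ring. C3-N6 drops to a double bond and C1-C4 drops to a single bond. C1 becomes a quaternary stereocentre next to the carbon that bears the acetyl group, and the ring oxygen is attached to the methylene carbon.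

The drawn structures leave several matters open. Does the ring close in one pass, or does an intermediate with only one of the new bonds intervene? Where along the path does the transition state lie? How long are the two forming bonds there, and what bond orders have they reached? How high is the barrier, and how does it come out when the energy is evaluated at a second level on the same geometry?

On the question of an intermediate, the path runs in one stage. At the saddle point the reacting atoms form a ring of five atoms. Any statement about the extent of bonding needs a definition: the charges are IAO charges and the bond orders are of Wiberg's kind, in the IAO basis. Energies need a convention as well: what follows is electronic energy at B3LYP-D3(BJ)/def2-SVP in the gas phase wherever nothing else is named, with each barrier counted from the complex of the two partners.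

The place to look at on the way from the reactant end is the top of the profile, where the two contacts between the partners can be read side by side. In the calculation, 35% into the stretch of the path in which the bonds change, the electronic energy at B3LYP-D3(BJ)/def2-SVP in the gas phase stands at 17.5 kcal/mol above the complex of the two partners; C3-C1 is 2.23 Å long (bond order 0.28), O5-C4 is 2.26 Å long (0.25). As to the position of this point, judged by how far the bond changes have come, the transition state is early.

For each of the forming bonds the calculation also locates the midpoint of its change. For the carbon-carbon contact, C3-C1 reaches half of its change at 50% of the stretch of the path in which the bonds change. For the oxygen-carbon contact, O5-C4 reaches half of its change at 54% of that stretch. These two values are what the calculation offers on the relative timing of the two bonds, and nothing beyond them is claimed in this discussion.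

Beyond the summit, what remains to be inspected is a point on the product side, where the same two distances and bond orders can be read again next to the energy. There, 74% into the stretch of the path in which the bonds change, the electronic energy at B3LYP-D3(BJ)/def2-SVP in the gas phase stands at 3.1 kcal/mol below the complex of the two partners; C3-C1 is 1.78 Å long (bond order 0.79), O5-C4 is 1.90 Å long (0.67).

What remains is the height of the barrier itself. The path's own level yields a 17.5 kcal/mol barrier in electronic energy above the complex of the two partners at B3LYP-D3(BJ)/def2-SVP in the gas phase. A single-point evaluation on the same geometries returns a 19.4 kcal/mol barrier in electronic energy above the complex of the two partners at ωB97M-V/def2-TZVP//B3LYP-D3(BJ)/def2-SVP in the gas phase.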